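Notes to self on the methoxy shift in `C=NOCOC`. What the forecaster could see: the two drawn structures, the list of bonds that change, the method and the medium. What it could not see: any energy, any length, any bond order from the calculation.

The structures, as anyone can read them. The labelled reaction is `C[O:3][CH2:2][O:5][N:9]=[CH2:1]>>C[O:3][CH2:1]/[N:9]=[O+:5]\[CH2-:2]`. In the reactant O3 carries a methyl group and is bonded to the methylene carbon C2. C2 is bonded to O5, O5 to N9, and N9 is doubly bonded to the terminal methylene carbon C1. In the product `[CH2-:2]/[O+:5]=[N:9]\[CH2:1][O:3]C` the methoxy group sits on C1. C1-O3 forms. C2-O3 breaks. As drawn, the product carries a formal positive charge on O5 and a formal negative charge on C2, while the reactant has no formal charges at all. The atoms C2, O5, N9, C1 and O3 make up a ring of five atoms at the transition state.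

Now the forecast, retold briefly. The forecaster reasoned that the ring of reacting atoms should let the methoxy group cross over without geometric trouble. The forecaster thought the cost would be electronic. It reasoned that the product should be expensive, on the mistaken premise that a bare negative carbon would have only the neighbouring positive oxygen to steady it, when in fact the negative charge is also delocalised onto N9. The forecaster argued that separating charge in a medium with nothing around the molecule would be costly. It thought O3 would win little by bonding to C1. The forecaster judged that the product would lie high above the reactant, so the transition state should look like the product. The forecaster pictured the new bond as already fairly well made and the old bond as considerably stretched. It reasoned that O3 would also give up the lone-pair stabilisation it had next to C2 and O5, which should push the barrier up further. The forecaster assumed that C1 would accept the oxygen readily enough to keep the barrier from running away. From all that the forecaster concluded on a value for the barrier, on a late transition state, and on one length for each of the two bonds.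

On to the calculation, geometry before energy. At the optimised saddle point, which has a single imaginary frequency of 535i cm-1, the new bond appears as C1-O3 at 1.66 Å at the transition state. The forecast of 1.85 Å for C1-O3 was 0.19 Å too long. For reference, the finished bond is C1-O3 at 1.42 Å at the product end of the path. The old bond starts as C2-O3 at 1.39 Å at the reactant end of the path, and the saddle point has C2-O3 at 1.99 Å at the transition state. On this second length, the forecast of 2.10 Å for C2-O3 was 0.11 Å too long, which counts as a hit.

Next question: how far along is the electronic change? A convention for my later self: the bond orders are of Wiberg's kind, in the IAO basis and the charges are IAO charges, at B3LYP-D3(BJ)/def2-SVP. The computed structure has C1-O3 with a bond order of 0.63 at the transition state and C2-O3 with a bond order of 0.39. Two of the bonds that only change order are worth noting too: C2-O5, though drawn single on both sides, with a computed bond order of 1.42 and C1-N9 with a bond order of 1.39. As drawn, C1-N9 goes from double to single and O5-N9 from single to double. Expressed as progress, the two forming and breaking bonds have made 65% of their change in bond order on average. As for the position of the saddle point, the blind forecast that the transition state would be late holds: the transition state is late.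

Last, the energies. Convention again, said once: unless something else is named, an energy here is an electronic energy at ωB97M-V/def2-TZVP on geometries from B3LYP-D3(BJ)/def2-SVP in the gas phase, and a barrier is counted from the minimum at the reactant end of the path. Between the two minima the calculation finds a reaction energy in electronic energy between the minima at the two ends of the path at ωB97M-V/def2-TZVP//B3LYP-D3(BJ)/def2-SVP in the gas phase that comes to 48.5 kcal/mol. The climb to the saddle point comes out as a barrier in electronic energy above the minimum at the reactant end of the path at ωB97M-V/def2-TZVP//B3LYP-D3(BJ)/def2-SVP in the gas phase that comes to 69.4 kcal/mol. The blind forecast of 52.0 kcal/mol for the barrier in electronic energy above the minimum at the reactant end of the path at ωB97M-V/def2-TZVP//B3LYP-D3(BJ)/def2-SVP in the gas phase was 17.4 kcal/mol too low.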